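`C[N:8]([C:3](C(F)F)=[O:9])[SiH:5](C)C>>C/[N:8]=[C:3](\C(F)F)[O:9][SiH:5](C)C`

`CC[C:3](=[O:9])[N:8](C)[SiH:5](C)C>>CC/[C:3]([O:9][SiH:5](C)C)=[N:8]\C`

Taken from left to right as drawn, each of the two reactions is a 1,3-shift of a silyl group from nitrogen to oxygen.

The single change between the two structures is the group on C3: the difluoromethyl member carries a difluoromethyl group there, the ethyl member an ethyl group. On the left-hand side of each reaction stands an amide, with a dimethylsilyl group on its nitrogen, N8. On the right-hand side stands a silyl imidate, with the dimethylsilyl group on the oxygen, O9. The right-hand side has the Si5-O9 bond, which the left-hand side lacks, and the Si5-N8 bond is gone. N8-C3 rises to a double bond, and C3-O9 drops to a single bond. The difluoromethyl group and the ethyl group each sit directly on C3, on both sides of the reaction, so the changed group stands on an atom whose bonds change. Through C3, that group is next to N8 and O9, two further atoms whose bonds change. Si5 lies further off: N8 stands between it and C3 on the left-hand side, O9 on the right-hand side.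

Gas phase and electronic energy are common to the four reaction energies; reactants and products keep the structures optimised at B3LYP-D3(BJ)/def2-SVP, at whichever level their energy is computed; lower means more negative or less positive, and a lower member is named only where the two differ by more than 1.0 kcal/mol; one definition serves both members: right-hand side less left-hand side, taken between the reactant and the product, each at its lowest located minimum.

The reaction energies at B3LYP/def2-SVP are 2.6 kcal/mol (the difluoromethyl member) and 5.1 kcal/mol (the ethyl member): the difluoromethyl member is lower in reaction energy by 2.5 kcal/mol.

For the reaction energy at B3LYP-D3(BJ)/def2-SVP the calculation returns 4.5 kcal/mol for the difluoromethyl member and 6.2 kcal/mol for the ethyl member: the difluoromethyl member is lower in reaction energy by 1.7 kcal/mol.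

The ethyl member's reaction energy less the difluoromethyl member's equals the energy of an exchange on paper, in which the ethyl member's reaction runs forwards and the difluoromethyl member's backwards.

From B3LYP/def2-SVP to B3LYP-D3(BJ)/def2-SVP, +1.9 kcal/mol is the shift of the difluoromethyl member's reaction energy and +1.1 kcal/mol that of the ethyl member's; the difference was +2.5 kcal/mol and becomes +1.7 kcal/mol: a change of 0.8 kcal/mol.

For 244 counted pairs from 171 reactions of the class, signs aside, the median is 1.9 kcal/mol for a reaction energy's shift and 0.2 kcal/mol for a difference's change, and 0.5 kcal/mol bounds the change in eight pairs out of ten; a lower member can be named at B3LYP/def2-SVP in 115 pairs: at B3LYP-D3(BJ)/def2-SVP the same member is lower in 104, the other in none, and the call is too close in 11; the pairs counted for the class include this pair.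

In the case of one more pair from this class, estimate the difference at B3LYP-D3(BJ)/def2-SVP by the one at B3LYP/def2-SVP; eight times out of ten the two lie within 0.5 kcal/mol; in 104 of the 115 ranked pairs the lower member stays the same; a difference changes by 0.2 kcal/mol in the median, a reaction energy on its own shifts by 1.9 kcal/mol: at least twice as much; agreement between the two settings is counted; the accuracy of either level is a separate matter.

Held against that rule, this pair's difference changes by 0.8 kcal/mol, outside the rule's 0.5 kcal/mol; the difluoromethyl member stays the lower member, at B3LYP/def2-SVP and at B3LYP-D3(BJ)/def2-SVP.

How often such an estimate holds was counted on some computed cases of the class; for further cases it may hold less often.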